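Which bonds change in `CO[C:2]1=[CH:6][CH:3]=[CH:1]C1.N#C[C:5]#[CH:8]>>CO[C@@:2]12C[C@@H:1]([CH:3]=[CH:6]1)[CH:8]=[C:5]2C#N`, what stands at the reacting atoms, and how high is the barrier of this step?

As drawn, from left to right, this step is a Diels-Alder reaction with an alkyne as the dienophile.

Two bonds have to be made, C2-C5 and C1-C8, and no bond breaks outright. Four other bonds change their order in the same step. In the diene, C2-C6 drops to a single bond, C3-C1 drops to a single bond, and C6-C3 rises to a double bond. In the alkyne, C5-C8 drops from a triple bond to a double bond.

The diene, `CO[C:2]1=[CH:6][CH:3]=[CH:1]C1`, is a cyclopentadiene with a methoxy group. Its two double bonds are C2-C6 and C3-C1, joined through C6-C3, and a methylene carbon links C1 to C2 to close the ring. The ends of the diene are therefore C2 and C1. C2 bears the methoxy group and no hydrogen, while C1 bears one hydrogen. The inner carbons, C6 and C3, bear one hydrogen each. The dienophile is cyanoacetylene, `[CH:8]#[C:5]C#N`, in which C5 carries the cyano group and C8 carries one hydrogen. As drawn, the methoxy-bearing C2 bonds to the cyano-bearing C5, and C1 bonds to C8.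

The product, `CO[C@@:2]12[CH:6]=[CH:3][C@@H:1]([CH:8]=[C:5]1C#N)C2`, is bicyclic. Its new ring runs through C2, C5, C8, C1, C3 and C6, and the methylene carbon bridges C2 and C1. C2 is now a quaternary carbon bearing the methoxy group, and the cyano group stands on C5 of the new double bond.

The geometries come from B3LYP-D3(BJ)/def2-SVP; the barriers, electronic energies in the gas phase, count from the separated molecules.

+3.0 kcal/mol: by so much this step's barrier moves from B3LYP-D3(BJ)/def2-SVP, 5.5 kcal/mol, to B3LYP-D3(BJ)/def2-TZVP, 8.5 kcal/mol.

The class's own record, 78 steps computed alike: a median move of +2.5 kcal/mol, eight of ten from +1.6 kcal/mol to +3.1 kcal/mol: this step lies inside that span.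

For a next step of this class computed alike: add the class's median to the barrier at B3LYP-D3(BJ)/def2-SVP and allow for 0.9 kcal/mol: so near the sum came to the barrier at B3LYP-D3(BJ)/def2-TZVP in eight of ten or more of these steps.

This step's own sum, 8.0 kcal/mol, misses its barrier at B3LYP-D3(BJ)/def2-TZVP by 0.5 kcal/mol: within the allowance.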